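Let us put on the board what the forecaster could see, and what not. It saw the two drawn molecules, the bonds that change, the level and the medium; it saw no number of the calculation. Here is the whole step: `[H]/N=[CH:4]/C.[H]/N=[C:6](/C)[OH:5]>>[H]/N=[C:6](C)\[C:4](C)=N/[H].[OH2:5]`. To fix the names, partner A is `[H]/N=[CH:4]/C`, which bears C4 and H4, and partner B is `[H]/N=[C:6](/C)[OH:5]`, which bears O5 and C6. Reading the drawing, C4 carries a methyl group, an imine nitrogen and H4. C6 carries a methyl group, an imine nitrogen and the hydroxyl oxygen O5. C6-C4 forms and O5-H4 forms, while C4-H4 breaks and C6-O5 breaks. The products are the diimine `[H]/N=[C:6](C)\[C:4](C)=N/[H]` and water. The reacting atoms C4, H4, O5 and C6 close a ring of four atoms at the transition state.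

Now the reasoning from the structures alone. The forecaster reasoned that a hydrogen would have to bridge carbon and oxygen at an acute angle inside so tight a ring. It thought that nothing in the two molecules would ease this. The forecaster argued that the hydroxyl group should leave poorly unless it receives a proton, and that this proton could only come from an unactivated bond of carbon to hydrogen. On that reasoning it expected a very high barrier. For the geometry, the forecaster reasoned that the bond of C4 to H4 should be well stretched before oxygen could bind the hydrogen, and it expected the hydrogen to sit closer to oxygen than to carbon. The forecaster also thought that the loss of the hydroxyl group and the joining of the two carbons would have to be far along before the system could descend to the products, so it expected a late transition state.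

We turn to the calculation, and we begin with the hydrogen in flight. At the start of the path the optimised structure has a C4-H4 distance of 1.11 Å at the reactant end of the path. At the saddle point we find a C4-H4 distance of 1.41 Å at the transition state. For this bond, the forecast of 1.48 Å for C4-H4 is 0.07 Å longer than the calculated value and counts as a hit. The other side of the bridge is the contact to oxygen, where the saddle point shows an O5-H4 distance of 1.21 Å, on the way to an O5-H4 distance of 0.97 Å at the product end of the path. The blind forecast of 1.24 Å for O5-H4 at the transition state is 0.03 Å longer than the calculated value and counts as a hit. The two heavy-atom bonds of the ring complete the geometry: the structure carries a C6-C4 distance of 2.19 Å and a C6-O5 distance of 1.85 Å. The vibration that leads over the saddle is a single imaginary frequency of 1670i cm-1. Within it, of the stretching of the four forming and breaking bonds in the imaginary mode, C4-H4 makes up 52%, and of the stretching of the four forming and breaking bonds in the imaginary mode, O5-H4 makes up 47%.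

How high does all this lie? One convention before we write an energy on the board: energies are given in electronic energy at ωB97M-V/def2-TZVP//B3LYP-D3(BJ)/def2-SVP in the gas phase, unless something else is named, and a barrier is counted from the complex of the two partners. We can ask what each partner pays to reach its shape at the saddle point, and here the 25.5 kcal/mol of electronic energy to distort partner A, the 49.2 kcal/mol of electronic energy to distort partner B and the electronic interaction energy of 1.9 kcal/mol between them add up to the barrier of 76.6 kcal/mol in electronic energy above the separated molecules at B3LYP-D3(BJ)/def2-SVP in the gas phase. Between the two partners, the electronic distortion energy of partner B at B3LYP-D3(BJ)/def2-SVP in the gas phase, 49.2 kcal/mol, is larger than that of partner A, 25.5 kcal/mol. Across the whole path the computed energies yield a reaction energy in electronic energy between the minima at the two ends of the path at ωB97M-V/def2-TZVP//B3LYP-D3(BJ)/def2-SVP in the gas phase that comes to 1.5 kcal/mol. The climb itself comes out as a barrier of 87.9 kcal/mol in electronic energy above the complex of the two partners at ωB97M-V/def2-TZVP//B3LYP-D3(BJ)/def2-SVP in the gas phase. Against that value, the blind forecast of 62.0 kcal/mol for the barrier in electronic energy above the complex of the two partners at ωB97M-V/def2-TZVP//B3LYP-D3(BJ)/def2-SVP in the gas phase lies 25.9 kcal/mol under the calculated value.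

What remains is where along the path the saddle point stands. A word on the measure: by bond order is meant the Wiberg bond order in the IAO basis, by charge the IAO charge, at B3LYP-D3(BJ)/def2-SVP. Going round the ring bond by bond, C4-H4 stands at 60% of its change in bond order at the transition state, and C6-O5 stands at 60% of its change in bond order. For the two bonds being made, O5-H4 stands at 45% of its change in bond order, and C6-C4 stands at 29% of its change in bond order. Over the ring as a whole, the four forming and breaking bonds have made 49% of their change in bond order on average. On the position of the saddle point, the blind forecast that the transition state would be late does not hold: the transition state is central.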